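The cyclopropyl member: `C/[N:9]=[N+:8](\C)[N-:7]C(=O)C(F)(F)F.C1CC1[CH:3]=[CH2:2]>>C[N:9]1[N:8](C)[N:7](C(=O)C(F)(F)F)[CH2:2][C@H:3]1C1CC1`

The allyl member: `C/[N:9]=[N+:8](\C)[N-:7]C(=O)C(F)(F)F.C=CC[CH:3]=[CH2:2]>>C=CC[C@@H:3]1[N:9](C)[N:8](C)[N:7](C(=O)C(F)(F)F)[CH2:2]1`

The two reactions drawn here belong to one class: read from left to right, each is a 1,3-dipolar cycloaddition of an azimine to an alkene.

Same in both: the azimine, a chain of three nitrogens. N9 bears a methyl group and is drawn double-bonded to N8, the middle atom, which bears the second methyl group and the formal positive charge. N7 bears the formal negative charge and an acyl group, a carbonyl whose carbon carries a trifluoromethyl group. Also the same: the reacting alkene is terminal, with C2 as its methylene end and C3 as the end with one hydrogen and one substituent. Bonds, for both members: two new bonds form, N9-C3 and N7-C2. N9-N8 drops to a single bond, C3-C2 drops to a single bond, and no bond breaks outright.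

The one change is the substituent, and it sits directly on C3, an atom taking a new bond. In the cyclopropyl member it is a cyclopropyl group, joined through one ring carbon. That partner is vinylcyclopropane, and its three-membered ring is untouched in the product. In the allyl member it is an allyl group: a methylene on C3, then a second carbon-carbon double bond at the terminus. That double bond takes no part in the drawn reaction and stays in the product.

Each member gives a neutral, saturated five-membered ring of three nitrogens and two carbons, a triazolidine. Going round it: N9, N8, N7, C2, C3. The methyl groups stay on N9 and N8, the acyl group stays on N7, and C2 is now a ring methylene. C3 is a stereocentre bearing the cyclopropyl group in one product and the allyl group in the other.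

Gaps of 1.0 kcal/mol or less are left uncalled; the barriers are given in electronic energy, in the gas phase; both members' barriers are counted from the separated molecules; both levels use one set of geometries, optimised at B3LYP-D3(BJ)/def2-SVP. The members are compared by their endo transition states, and the exo ones are left out.

The cyclopropyl member comes to a barrier of 4.1 kcal/mol at B3LYP-D3(BJ)/def2-SVP, the allyl member to one of 5.3 kcal/mol: the cyclopropyl member has the lower barrier, by 1.2 kcal/mol.

For the cyclopropyl member the barrier at ωB97M-V/def2-TZVP is 13.0 kcal/mol, for the allyl member it is 14.8 kcal/mol; the cyclopropyl member's is the lower by 1.8 kcal/mol.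

Between B3LYP-D3(BJ)/def2-SVP and ωB97M-V/def2-TZVP the two barriers move by +8.9 kcal/mol (the cyclopropyl member) and +9.5 kcal/mol (the allyl member); with its sign, as the allyl member's barrier less the cyclopropyl member's, the gap reads +1.2 kcal/mol and then +1.8 kcal/mol: a move of 0.6 kcal/mol.

Among 189 counted pairs that 162 reactions of the class form, the same change of level moves a barrier by 7.7 kcal/mol in the median and a pair's gap by 0.8 kcal/mol, sizes without sign; eight of ten gaps move by 1.4 kcal/mol or less; among the 117 pairs with a called gap at B3LYP-D3(BJ)/def2-SVP the order is the same at ωB97M-V/def2-TZVP for 91, the other way round for none and too close to call for 26; this pair is one of those counted.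

Where a further pair of the class comes in, take the gap at B3LYP-D3(BJ)/def2-SVP as the estimate of the gap at ωB97M-V/def2-TZVP, usually to within 1.4 kcal/mol; against a gap's 0.8 kcal/mol, a barrier's own median move is 7.7 kcal/mol: twice as much or more; what is counted is what the change of level does to a pair's gap, not the error of either level.

This pair's own move of the gap, 0.6 kcal/mol, lies within the 1.4 kcal/mol that covers eight cases of ten; the order of the two holds, with the cyclopropyl member the lower at B3LYP-D3(BJ)/def2-SVP as at ωB97M-V/def2-TZVP.

How often such an estimate holds was counted on some computed cases of the class; for further cases it may hold less often.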